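`FC(F)[C:5](=[CH2:7])[N-:4][N+:9]#[C:6]c1ccccc1>>FC(F)[C:5]1=[N:4][N:9]=[C:6](c2ccccc2)[CH2:7]1`

`Clc1ccc([C:5](=[CH2:7])[N-:4][N+:9]#[C:6]c2ccccc2)cc1>>Clc1ccc([C:5]2=[N:4][N:9]=[C:6](c3ccccc3)[CH2:7]2)cc1`

The pair shown is made of two reactions of a single class: from left to right as drawn, a 1,5-electrocyclisation of an N-vinyl nitrile imine each time.

The difluoromethyl member and the 4-chlorophenyl member share a chain of five labelled atoms, C7, C5, N4, N9 and C6, with a phenyl group on C6. On the left-hand side of each reaction this chain is open: C7 is a terminal methylene carbon, double-bonded to C5; N4 carries a formal negative charge and N9 a formal positive charge; and N9 is triple-bonded to C6. On the right-hand side stands a neutral five-membered ring made of these five atoms, in which C7 is a methylene carbon between C5 and C6. The new bond is C6-C7, which closes the ring. No bond breaks. N4-C5 rises to a double bond. C5-C7 drops to a single bond. C6-N9, triple on the left-hand side, is a double bond on the right-hand side. Both formal charges are gone. The one group that is changed is the substituent on C5: a difluoromethyl group in the difluoromethyl member, a 4-chlorophenyl group in the 4-chlorophenyl member. On both sides this group stands directly on C5, an atom whose bonds change, and C5 is bonded to C7, one end of the new bond. In the 4-chlorophenyl group the chlorine stands on the ring carbon para to the attachment at C5.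

Two reaction energies within 1.0 kcal/mol of each other are too close to call; otherwise the more negative one is named as the lower; for both members the reaction energy is taken between the reactant and the product, each at its lowest located minimum, right-hand side less left-hand side; the four reaction energies are electronic energies, computed at B3LYP-D3(BJ)/def2-SVP; the same structures, those optimised in the gas phase, are used in both media.

In the gas phase the difluoromethyl member shows a reaction energy of -38.7 kcal/mol, the 4-chlorophenyl member one of -42.2 kcal/mol: the 4-chlorophenyl member is lower in reaction energy by 3.5 kcal/mol.

The difluoromethyl member has a reaction energy of -40.3 kcal/mol in a conductor-like polarizable continuum model of toluene, the 4-chlorophenyl member one of -43.9 kcal/mol; the difference comes to 3.6 kcal/mol, and the lower value belongs to the 4-chlorophenyl member.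

On paper, the 4-chlorophenyl member's reaction forwards and the difluoromethyl member's backwards add up to an exchange, whose energy is the 4-chlorophenyl member's reaction energy less the difluoromethyl member's.

On going from the gas phase to the conductor-like model of toluene the reaction energy of the difluoromethyl member shifts by -1.6 kcal/mol, the one of the 4-chlorophenyl member by -1.7 kcal/mol; the difference reads -3.5 kcal/mol in the gas phase and -3.6 kcal/mol in the conductor-like model of toluene and so changes by 0.1 kcal/mol.

From 59 reactions of this class 86 pairs were formed and counted: a reaction energy shifts by 1.7 kcal/mol in the median, a difference by 0.3 kcal/mol (sizes only); eight in ten differences change by 0.5 kcal/mol at most; of 54 pairs with a lower member in the gas phase, that member is still the lower in the conductor-like model of toluene in 49, the other one in none, and the call is too close in 5; that count includes this pair.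

If a further pair from the class is to be judged, the difference in the conductor-like model of toluene can be put equal to the one in the gas phase, a rule that is off by 0.5 kcal/mol or less eight times out of ten; in 49 of the 54 ranked pairs the lower member stays the same; for a single reaction energy the median shift is 1.7 kcal/mol, two times the difference's 0.3 kcal/mol or more; the accuracy of the continuum model is not what these counts test.

Held against that rule, this pair's difference changes by 0.1 kcal/mol, within the rule's 0.5 kcal/mol; and the 4-chlorophenyl member keeps the lower reaction energy from the gas phase to the conductor-like model of toluene.

How often such an estimate holds was counted on some computed cases of the class; for further cases it may hold less often.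

The gas-phase reaction energies are better taken from ωB97M-V/def2-TZVP, which on the same geometries gives -50.5 kcal/mol for the difluoromethyl member and -52.5 kcal/mol for the 4-chlorophenyl member.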